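The cyanomethyl member: `N#CC[C:6]#[N+:9][S-:4].C/[CH:5]=[N:1]/c1ccccc1>>C[C@@H:5]1[S:4][N:9]=[C:6](CC#N)[N:1]1c1ccccc1`

The hydrogen member: `[CH:6]#[N+:9][S-:4].C/[CH:5]=[N:1]/c1ccccc1>>C[C@H:5]1[S:4][N:9]=[CH:6][N:1]1c1ccccc1`

The two reactions shown share their class: either one, taken from left to right as drawn, is a 1,3-dipolar cycloaddition of a nitrile sulfide to an imine.

Both reactions start from the same imine: C5 double-bonded to N1, a methyl group on C5 and a phenyl group on N1. Its partner in both is a nitrile sulfide, with C6, N9 and S4 in a row, a triple bond between C6 and N9, a formal plus charge on N9 and a formal minus charge on S4. Each left-hand side therefore holds two separate molecules. Each right-hand side holds one molecule, built around a five-membered ring that runs C5, S4, N9, C6, N1 and back to C5.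

Two new bonds close that ring: C6-N1 forms and S4-C5 forms. C6-N9 is a double bond on the right-hand side, and N1-C5 drops to a single bond. The formal charges on N9 and S4 are gone.

The one group that is changed sits on C6, an atom whose bonds change. In the cyanomethyl member, C6 carries a methylene carbon bearing a cyano group; in the hydrogen member, C6 carries a hydrogen atom. On the left-hand side, this group stands at the carbon end of the nitrile sulfide. On the right-hand side, it stands on the ring carbon between N9 and N1. The cyano group of the cyanomethyl member has the methylene carbon between it and C6.

Reaction energies are ranked with their signs, the more negative being the lower, and not ranked at 1.0 kcal/mol or less apart; either member's reaction energy is a difference between the separate, relaxed molecules of the two sides: right-hand side less left-hand side; only the kind of energy changes; level and medium stay B3LYP-D3(BJ)/def2-SVP and the gas phase; reactants and products keep the structures optimised at B3LYP-D3(BJ)/def2-SVP, where their harmonic frequencies are computed as well; free energy is meant at 298.15 K, with each molecule as an ideal gas at 1 atm; a product that is one molecule has less free motion than the two reactants had, and only the free energy counts that loss of entropy.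

Taken in electronic energy, the reaction energy is -47.5 kcal/mol in the cyanomethyl member's case and -44.6 kcal/mol in the hydrogen member's: a difference of 2.9 kcal/mol, and the cyanomethyl member lies lower.

In free energy, -30.1 kcal/mol is computed as the reaction energy of the cyanomethyl member, -27.8 kcal/mol as that of the hydrogen member; the cyanomethyl member's reaction energy is the lower of the two, by 2.3 kcal/mol.

Subtracting the cyanomethyl member's reaction energy from the hydrogen member's gives the energy of a formal exchange: the hydrogen member's reaction forwards, the cyanomethyl member's backwards.

The step from electronic energy to free energy changes the reaction energy of the cyanomethyl member by +17.4 kcal/mol and that of the hydrogen member by +16.8 kcal/mol; the difference between the two changes by 0.6 kcal/mol, from +2.9 kcal/mol to +2.3 kcal/mol.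

For 71 counted pairs from 58 reactions of the class, a reaction energy shifts by 17.4 kcal/mol in the median, a difference by 0.6 kcal/mol (sizes only); eight in ten differences change by 1.9 kcal/mol at most; a lower member is named in electronic energy in 54 pairs; in free energy that member stays lower in 49, gives way in none, and the call is too close in 5; the pairs counted for the class include this pair.

On a further pair from this class, no correction is applied: the difference in electronic energy is taken over in free energy, and eight times out of ten that misses by 1.9 kcal/mol or less; the ranking is kept in 49 of 54 ranked pairs; single reaction energies are shifted at least twice as much, 17.4 kcal/mol against 0.6 kcal/mol in the median; the accuracy of the harmonic treatment is not what these counts test.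

Held against that rule, this pair's difference changes by 0.6 kcal/mol, within the rule's 1.9 kcal/mol; and the cyanomethyl member keeps the lower reaction energy from electronic energy to free energy.

How often such an estimate holds was counted on some computed cases of the class; for further cases it may hold less often.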